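`C=[C:8]=[C:2](O)[CH:3]=[O:4]`

Notes to self on one step. As drawn, C2 carries a hydroxyl group and a double bond to C8, the central carbon of an allene whose far end is a methylene; on its other side C2 has C3, the carbon of an aldehyde group, with one hydrogen and a double bond to O4: `C=[C:8]=[C:2](O)[CH:3]=[O:4]>>C=[C:8]1[O:4][CH:3]=[C:2]1O`. This step is classed by the bonds that change in it: a carbon-oxygen bond forms, a carbon-carbon single bond becomes a double bond, a carbon-carbon double bond becomes a single bond and a carbon-oxygen double bond becomes a single bond; the other members are steps that start from one molecule, taken from a public data set and computed anew, that share this pattern. In the steps of one class the same bonds change and the same ones share an atom; the members have at most 9 non-hydrogen atoms. The reactant is an open chain running from the methylene carbon through C8, C2 and C3 to O4, with the hydroxyl group as its one branch. C8-O4 forms between the aldehyde oxygen and the central allene carbon, and it is the one bond new to the molecule. C2-C8 drops to a single bond, C2-C3 rises to a double bond, and C3-O4 drops to a single bond. At the saddle point the reacting atoms form a ring of four atoms. The product is a four-membered ring with one oxygen in it: O4 now links C3 and C8, C8 bears an exocyclic methylene, C2 bears the hydroxyl group as an enol carbon, and C3 bears its hydrogen. On geometries from B3LYP-D3(BJ)/def2-SVP throughout: electronic energies in the gas phase, with barriers from the minimum at the reactant end of the path. 43.1 kcal/mol at M06-2X/def2-TZVP, 41.1 kcal/mol at ωB97M-V/def2-TZVP: this step's barrier moves by -2.0 kcal/mol between the two. Over 123 steps of the class, computed alike, that change has a median of -2.5 kcal/mol; its middle eight tenths run from -3.0 kcal/mol to -2.0 kcal/mol: this step lies at the upper edge of that span. For a next step computed alike expect the barrier at ωB97M-V/def2-TZVP within 0.5 kcal/mol of its barrier at M06-2X/def2-TZVP plus the class's median: it held in eight of ten or more of these steps. Taken as it is, this step's barrier at M06-2X/def2-TZVP misses the one at ωB97M-V/def2-TZVP by 2.0 kcal/mol; the class's median added gives a sum of 40.6 kcal/mol, 0.5 kcal/mol away: within the allowance. This step is itself among the 123 steps counted.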